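`Fc1c(F)c(F)c([N:7]=[N+:8]=[N-:5])c(F)c1F.C/[CH:4]=[CH:2]\[N+](=O)[O-]`

Start, all of you, by reading off what sits on the reacting atoms. In the azide you see three nitrogens in a row: N7 carries a benzene ring with five fluorine atoms on it, N8 in the middle bears the formal plus charge, and N5 at the outer end bears the formal minus charge and carries no other group. In the alkene you have two carbons joined by a double bond: C4 carries a methyl group and a hydrogen, and C2 carries a nitro group and a hydrogen. Here is the whole change as drawn: `Fc1c(F)c(F)c([N:7]=[N+:8]=[N-:5])c(F)c1F.C/[CH:4]=[CH:2]\[N+](=O)[O-]>>C[C@H:4]1[N:7](c2c(F)c(F)c(F)c(F)c2F)[N:8]=[N:5][C@H:2]1[N+](=O)[O-]`

As drawn, from left to right, this step is a 1,3-dipolar cycloaddition of an azide to an alkene.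

Now compare the two sides, atom by atom. Two bonds form, N7-C4 and N5-C2. C4-C2 and N7-N8 each drop to a single bond. The methyl group stays on C4, the nitro group stays on C2, and N7 keeps its fluorinated ring. The product holds a five-membered ring of three nitrogens and two carbons. Three things are open for you: the height of the barrier, the place of the transition state on the path, and the order in which N7-C4 and N5-C2 change.

You need two conventions for what comes next. The bond orders are of Wiberg's kind, in the IAO basis. Also, unless something else is named, an energy here is an electronic energy at B3LYP-D3(BJ)/def2-SVP in the gas phase and a barrier is counted from the complex of the two partners.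

Put your finger on N7-C4 and N5-C2 and read the distances. At 2% of the stretch of the path in which the bonds change, the electronic energy at B3LYP-D3(BJ)/def2-SVP in the gas phase is 7.3 kcal/mol above the complex of the two partners, with N7-C4 at 2.47 Å (bond order 0.07), N5-C2 at 2.63 Å (0.05).

What does it cost to reach the saddle point where N7-C4 and N5-C2 are forming? The calculation gives a 16.5 kcal/mol barrier at B3LYP-D3(BJ)/def2-SVP in the gas phase, in electronic energy, above the complex of the two partners. The same saddle point of N7-C4 and N5-C2 carries a 20.4 kcal/mol barrier at ωB97M-V/def2-TZVP//B3LYP-D3(BJ)/def2-SVP in the gas phase, in electronic energy, above the complex of the two partners.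

Where does that saddle point lie along the path? The transition state comes at 45% of the stretch of the path in which the bonds change. And how far have the forming bonds got there? At the transition state the two forming bonds stand, on average, at 36% of their change in bond order; under 40% counts as early and over 60% as late, so it is early; the per cent of the stretch measures something else, the place on the way.

Do N7-C4 and N5-C2 change together or one after the other? Along the path N7-C4 and N5-C2 change together. The path runs in one stage.

Return to N7-C4 and N5-C2 once more. At 51% of the stretch of the path in which the bonds change, the electronic energy at B3LYP-D3(BJ)/def2-SVP in the gas phase is 16.1 kcal/mol above the complex of the two partners, with N7-C4 at 2.04 Å (bond order 0.42), N5-C2 at 2.07 Å (0.43). The point at 51% of that stretch is not the path's end: its energy stands 35.3 kcal/mol above the minimum at the product end of the path. The calculation gives a -19.2 kcal/mol reaction energy at B3LYP-D3(BJ)/def2-SVP in the gas phase, in electronic energy, between the minima at the two ends of the path.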